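In `N#C[C:9]#[N+:3][O-:8].CO/[CH:4]=[CH:2]/C#N>>CO[C@@H:4]1[C:9](C#N)=[N:3][O:8][C@H:2]1C#N`, two bonds have to be made, C9-C4 and O8-C2, and no atom departs from either molecule. As drawn, from left to right, this step is a 1,3-dipolar cycloaddition of a nitrile oxide to an alkene. The nitrile oxide `N#C[C:9]#[N+:3][O-:8]` carries a cyano group on C9; C9 is triple-bonded to N3, which bears the formal positive charge, and N3 is joined to O8, which bears the formal negative charge. The alkene `CO/[CH:4]=[CH:2]/C#N` has its double bond between C4 and C2, with the methoxy group on C4 and a cyano group on C2 drawn on opposite sides of that bond; each of these two carbons also bears one hydrogen. The product `CO[C@@H:4]1[C:9](C#N)=[N:3][O:8][C@H:2]1C#N` is a neutral five-membered ring made up of C4, C9, N3, O8 and C2. The new bond C9-C4 places the carbon with one cyano group next to the carbon with the methoxy group, and the new bond O8-C2 places the ring oxygen on the carbon with the other cyano group. C4-C2 drops to a single bond, and C9-N3 drops to a double bond. The formal charges on N3 and O8 are gone. C4 and C2 are stereocentres in the product, each drawn with a defined configuration. The energies are electronic, in the gas phase; a reaction energy is the difference between the separate, relaxed molecules of the two sides; both levels are run on one set of geometries, from B3LYP-D3(BJ)/def2-SVP. This step's reaction energy reads -19.7 kcal/mol at B3LYP/def2-SVP and -25.5 kcal/mol at B3LYP-D3(BJ)/def2-SVP: a shift of -5.8 kcal/mol. Within the class, over 1,539 counted steps, the shift has its median at -7.3 kcal/mol; -8.8 kcal/mol to -5.9 kcal/mol holds eight of ten; this step is among those counted and lies over that span. With a further step of this class in hand, its reaction energy at B3LYP/def2-SVP less 7.3 kcal/mol stands for the one at B3LYP-D3(BJ)/def2-SVP, with a margin of 1.5 kcal/mol (how far that span reaches from its median); that margin is on the change of level alone. Worked on this step, -19.7 kcal/mol less 7.3 kcal/mol makes -27.0 kcal/mol, against -25.5 kcal/mol at B3LYP-D3(BJ)/def2-SVP, a gap of 1.5 kcal/mol, inside the margin; since the margin is the span's longer side, a step beyond the end nearer the median can still lie inside it. This step's reaction energy is better taken from ωB97M-V/def2-TZVP, which on the same geometries gives -37.2 kcal/mol.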